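`Clc1ccccc1[N:6]=[N+:4]=[N-:7].COC(=O)[CH:8]=[CH2:2]`

The forecaster reasoned from the ester group on C8 when it met `Clc1ccccc1[N:6]=[N+:4]=[N-:7].COC(=O)[CH:8]=[CH2:2]>>COC(=O)[C@@H:8]1[N:7]=[N:4][N:6](c2ccccc2Cl)[CH2:2]1`.

As drawn, from left to right, this step is a 1,3-dipolar cycloaddition of an azide to an alkene.

Partner A is `[N-:7]=[N+:4]=[N:6]c1ccccc1Cl`, which bears N4, N6 and N7, and partner B is `[CH2:2]=[CH:8]C(=O)OC`, which bears C2 and C8. In partner A, N6 carries the chlorinated aryl ring, N4 bears a formal positive charge and the terminal N7 bears a formal negative charge. In partner B, C8 carries the ester group and C2 is the methylene end. N6-C2 forms and N7-C8 forms, and a five-membered ring closes through C2, C8, N7, N4 and N6.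

How high should the barrier be? The forecaster reasoned that the ester group would withdraw electron density from the double bond. It reasoned that C2 would become the more electrophilic carbon. The forecaster mistook N7 for the most nucleophilic nitrogen of the azide, which is in fact the substituted N6. It wrongly judged that N6 would be the more electrophilic nitrogen, with its lone pair partly delocalized into the ring; the electrophilic end is the terminal N7. On that mistaken view, joining N7 to C8 would put the nucleophilic nitrogen on the less electrophilic carbon. The forecaster concluded from that false premise that this orientation would lack the best match of donor and acceptor. The barrier should carry the cost of that supposed mismatch.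

What should the transition state look like? It should be central, with both bonds partly formed. The forecaster expected N6-C2 to be the shorter of the two because the nitrogen it had mistaken for the electrophilic one would meet the electrophilic terminal carbon. The aryl nitrogen should also approach the open end of the alkene. N7-C8 should stay the longer one owing to the conjugation of the ester with C8.

What course does the step take in the calculation? Along the path the bonds change in one stage. The saddle point has a single imaginary frequency of 392i cm-1. N6-C2 makes up 49% of the stretching of the two forming bonds in the imaginary mode, and N7-C8 makes up 51% of the stretching of the two forming bonds in the imaginary mode.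

How long are the forming bonds at that saddle point? The optimised structure has N6-C2 at 2.04 Å at the transition state, and next comes N6-C2 at 1.47 Å at the product end of the path. The blind forecast of 2.18 Å for N6-C2 at the transition state turned out 0.14 Å too long, which counts as a hit.

The other end of the ring comes next. The same structure has N7-C8 at 2.20 Å, and then comes N7-C8 at 1.50 Å at the product end of the path. The blind forecast of 2.28 Å for N7-C8 at the transition state turned out 0.08 Å too long, which counts as a hit. Set side by side, N6-C2 at the transition state, 2.04 Å, is shorter than N7-C8, 2.20 Å.

Which pair of frontier orbitals stands closer in energy? The partners offer the HOMO of partner A at -6.4 eV at B3LYP-D3(BJ)/def2-SVP and the LUMO of partner B at -1.4 eV at B3LYP-D3(BJ)/def2-SVP on one pairing, and the HOMO of partner B at -7.6 eV at B3LYP-D3(BJ)/def2-SVP and the LUMO of partner A at -1.3 eV at B3LYP-D3(BJ)/def2-SVP on the other. The gap from the HOMO of partner B to the LUMO of partner A at B3LYP-D3(BJ)/def2-SVP, 6.4 eV, is larger than the gap from the HOMO of partner A to the LUMO of partner B at B3LYP-D3(BJ)/def2-SVP, 5.0 eV.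

What does the climb come to? For its height, unless something else is named, barriers are counted from the separated molecules and given in enthalpy, in the gas phase, at ωB97M-V/def2-TZVP//B3LYP-D3(BJ)/def2-SVP. Over the whole step the calculation has a reaction energy of -26.5 kcal/mol between the separate, relaxed molecules of the two sides, in enthalpy at ωB97M-V/def2-TZVP//B3LYP-D3(BJ)/def2-SVP in the gas phase.

Does a continuum medium change the picture of the climb? Going from the gas phase to the SMD (solvation model based on density) continuum model of acetonitrile at B3LYP-D3(BJ)/def2-SVP, in electronic energy, lowers the barrier, counted from the separated molecules, by 1.2 kcal/mol. Going from the gas phase to the SMD (solvation model based on density) continuum model of toluene at B3LYP-D3(BJ)/def2-SVP, in electronic energy, moves the barrier, counted from the separated molecules, by 0.9 kcal/mol: the two values count as about the same.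

And how do the functionals compare on the gas-phase climb? One set of structures, the saddle point and the minima on both sides as optimised at B3LYP-D3(BJ)/def2-SVP, gives a barrier in enthalpy above the separated molecules in the gas phase of 10.4 kcal/mol at B3LYP-D3(BJ)/def2-SVP, 14.4 kcal/mol at M06-2X/6-311+G(d,p), 12.5 kcal/mol at PBE0-D3(BJ)/def2-TZVP, 15.0 kcal/mol at ωB97X-D/6-311+G(d,p) and 14.8 kcal/mol at ωB97M-V/def2-TZVP. The blind forecast of 22.0 kcal/mol for the barrier in enthalpy above the separated molecules at ωB97M-V/def2-TZVP//B3LYP-D3(BJ)/def2-SVP in the gas phase turned out 7.2 kcal/mol too high.

How far have the bonds come at the saddle point? The charges are IAO charges and the bond orders are of Wiberg's kind, in the IAO basis, at B3LYP-D3(BJ)/def2-SVP. The two forming bonds stand as N6-C2 with a bond order of 0.39 at the transition state and N7-C8 with a bond order of 0.33. Within the two partners, the structure shows N6-N4 with a bond order of 1.36, N7-N4 with a bond order of 2.13 and C2-C8 with a bond order of 1.48. N6-C2 has made 41% of its change in bond order, and N7-C8 has made 34% of its change in bond order. The two forming bonds have made 38% of their change in bond order on average. The blind forecast that the transition state would be central does not hold: the transition state is early.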